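Look first at what sits on either side of the moving bond: `c1[c:4]([c:3]([NH:8][C:2](=[O:7])[c:6]2[c:5]3c(oc(CC)c3)c(OC)nc2)c(F)cc1)F`. On the carbon side, C2 carries the carbonyl oxygen O7 and is bonded to C6, a carbon of a pyridine ring fused to a furan. Beside C6 you find the fusion carbon C5, and on its other side a ring carbon bearing hydrogen, next to the ring nitrogen. A methoxy group and an ethyl group sit further out on that fused system. On the nitrogen side, N8 holds H8 and the phenyl carbon C3, and the ring carbons next to C3, C4 among them, each bear fluorine. No bond forms or breaks: this is a turn about the bond from carbon to nitrogen of an N-aryl amide. You can read every bond here, but how does the motion run, and what does it cost? The neural network potential OrbMol v2 provided the geometries and energies. Which groups change sides? C3 and H8 trade places: C3 is on the side of O7 in the first minimum, H8 in the second minimum. How do they pass each other? At the transition state C3 and H8 straddle the carbonyl plane and lean toward O7. Now follow the angles. The torsion angle O7-C2-N8-H8 passes from about 155° through 56° in the transition structure to about 10°. The dihedral angle O7-C2-N8-C3 reads -70° at the transition state, against about 0° in the first minimum and about -160° in the second minimum. What does the bond itself do? C2-N8 runs from 1.38 Å in the first minimum to 1.46 Å at the transition state and to 1.38 Å in the second minimum. And what about the nitrogen? In the first minimum the total of the bond angles around N8 is 355°, at the transition state about 335°, in the second minimum 359°. Just one of the two ways over the top was followed. Do the neighbouring bonds stay put? C6-C2 turns as well on the way: the tilt about C6-C2, counted from flat, moves from about 15° through about 5° at the saddle to about 35°. N8-C3 turns as well on the way: the twist about N8-C3 (zero when flat) reads about 35° in the transition structure, against about 60° in the first minimum and about 45° in the second minimum. The potential approximates ωB97M-V in def2-TZVPD. What, then, is the price of the passage? Energies are gas-phase electronic energy, counted from the first minimum, unless noted. The path crosses a saddle point 10.4 kcal/mol above the start in electronic energy. One initial conformer lies behind the barrier. Thermal corrections give 10.5 kcal/mol as the free energy of activation at 298 K (Grimme's treatment of low modes). The second minimum faces a barrier of 9.0 kcal/mol in electronic energy for the way back. The step ends 1.4 kcal/mol above its start in electronic energy.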